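Start with the groups in the drawing: `O=c1o[cH:5][cH:1][cH:6][c:7]1C(F)(F)F.CS[C:2]#[CH:9]>>CS[C:2]1=[CH:9][C@:7]2(C(F)(F)F)C(=O)O[C@H:5]1[CH:1]=[CH:6]2`. As drawn, from left to right, this step is a Diels-Alder reaction of a 2-pyrone with an alkyne.

The pyrone `O=c1o[cH:5][cH:1][cH:6][c:7]1C(F)(F)F` is a six-membered ring of five carbons and one oxygen, with a carbonyl group in the ring. The carbonyl carbon is bonded to the ring oxygen on one side and to C7 on the other. C7 is one reacting end of the pyrone: it carries the trifluoromethyl group and no hydrogen. C5 is the other reacting end: it is bonded to the ring oxygen and carries one hydrogen. Between these two ends lie C1 and C6, each with one hydrogen. The ester linkage of the ring connects C5 and C7 on the far side, through the oxygen and the carbonyl carbon.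

The alkyne `[CH:9]#[C:2]SC` has a methylthio group on C2, attached through sulfur, and one hydrogen on C9.

Two bonds form between the two molecules. C7-C9 joins the carbon bearing the trifluoromethyl group to the alkyne carbon bearing hydrogen. C5-C2 joins the carbon next to the ring oxygen to the alkyne carbon bearing sulfur. Inside the pyrone, C7-C6 drops to a single bond, C1-C5 drops to a single bond, and C6-C1 rises to a double bond. In the alkyne, the triple bond C9-C2 drops to a double bond.

The product `CS[C:2]1=[CH:9][C@@:7]2(C(F)(F)F)[CH:6]=[CH:1][C@@H:5]1OC2=O` is a bridged bicycle with a new six-membered carbon ring through C5, C2, C9, C7, C6 and C1. The carbonyl carbon and the ring oxygen now form a bridge between C5 and C7, the two bridgeheads. C7 bears four carbons, one of them in the trifluoromethyl group, and C5 keeps its hydrogen and its oxygen.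

Both barriers count from the separated molecules, at B3LYP-D3(BJ)/def2-SVP in the gas phase, with geometries and harmonic frequencies of that level; in this class two molecules meet at the saddle point. The energy that vibrations keep at absolute zero, the zero-point energy, differs between starting point and saddle point: that difference is added. A correction of +0.7 kcal/mol leads from 15.2 kcal/mol in electronic energy to 15.9 kcal/mol with zero-point energy. Over 157 counted reactions of the class: a median of +0.7 kcal/mol, +0.5 kcal/mol to +1.0 kcal/mol for four in five. A margin of 0.3 kcal/mol around the electronic barrier plus 0.7 kcal/mol took in at least four in five of these reactions: keep it for a further reaction. Here: 15.2 kcal/mol plus 0.7 kcal/mol makes 15.9 kcal/mol, against 15.9 kcal/mol computed: 0.0 kcal/mol apart, inside the margin.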